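Question: how does `[H]/N=C(/N)CCN(C)N` split off ethylene, where on the path does the transition state lie, and how high is the barrier?

Start with the drawn structure, `[H]/N=[C:5](/N)[CH2:3][CH2:9][N:1](C)N`. C5 is the carbon of an amidine group: it bears an imino nitrogen by a double bond and an amino nitrogen by a single bond. Its third neighbour is the methylene carbon C3. C3 is joined to a second methylene carbon, C9, and C9 is joined to N1. N1 is a hydrazine nitrogen that carries a methyl group and an amino group. The products are `[CH2:3]=[CH2:9]` and `[H]/N=[C:5](/N)[N:1](C)N`. To get there, N1-C5 forms, C3-C5 breaks and C9-N1 breaks. C9-C3 rises to a double bond. The reacting atoms C5, C3, C9 and N1 form a ring of four atoms at the transition state.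

From the structures alone, a forecaster reasoned as follows. The forecaster pictured C5 as a centre that a nitrogen lone pair could approach, and it thought that N1 should be a good nucleophile thanks to its neighbouring nitrogen. It expected the path to open with N1 making contact with C5. The forecaster thought that C3-C5 would stretch only afterwards, pushed by the lone pairs of the amidine nitrogens. It reasoned that negative character growing on C3 would then expel N1 from C9, so that C9-N1 should be the last bond to go. The forecaster concluded that the path would fall into two stages, ring closure and then the two cleavages. It expected a late transition state, lying beyond the making of the new bond. The forecaster argued that a four-centre geometry and the cleavage of strong single bonds in a neutral molecule should make the barrier very high, and it guessed a value on those grounds.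

Now the path itself, with two conventions set down beforehand. Throughout, by bond order is meant the Wiberg bond order in the IAO basis. Likewise, energies are given in electronic energy at B3LYP-D3(BJ)/def2-SVP in the gas phase, unless something else is named, and a barrier is counted from the minimum at the reactant end of the path.

The place to look on the way up is the contact between N1 and C5, set beside the two bonds that tie the ethylene unit into the chain: 26% into the stretch of the path in which the bonds change, the electronic energy at B3LYP-D3(BJ)/def2-SVP in the gas phase stands at 49.7 kcal/mol above the minimum at the reactant end of the path; N1-C5 is 1.88 Å long (bond order 0.34), C3-C5 is 1.86 Å long (0.78), C9-N1 is 1.48 Å long (0.95).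

Where is the top of the path? In the calculation, the transition state lies at 62% of the stretch of the path in which the bonds change. On that position, the blind forecast that the transition state would be late holds: judged by how far the bond changes have come, the transition state is late.

How high is that top? The path's own level yields a barrier in electronic energy above the minimum at the reactant end of the path at B3LYP-D3(BJ)/def2-SVP in the gas phase that comes to 73.0 kcal/mol. A single-point energy on the same geometry gives a barrier in electronic energy above the minimum at the reactant end of the path at ωB97M-V/def2-TZVP//B3LYP-D3(BJ)/def2-SVP in the gas phase that comes to 73.3 kcal/mol. The blind forecast of 58.0 kcal/mol for the barrier in electronic energy above the minimum at the reactant end of the path at B3LYP-D3(BJ)/def2-SVP in the gas phase lies 15.0 kcal/mol under the calculated value.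

Beyond the top, what remains to check is whether the ethylene unit is free of both C5 and N1, and whether the new bond to nitrogen is in place: 98% into the stretch of the path in which the bonds change, the electronic energy at B3LYP-D3(BJ)/def2-SVP in the gas phase stands at 39.7 kcal/mol above the minimum at the reactant end of the path; N1-C5 is 1.41 Å long (bond order 1.03), C3-C5 is 2.87 Å long (0.00), C9-N1 is 2.21 Å long (0.10).

Do the bonds change one after the other? For the new bond and the bond from carbon to nitrogen, along the path C9-N1 lags behind N1-C5. Regarding the two cleavages, the blind forecast that C3-C5 would change before C9-N1 along the path has the numbers leaning in its favour: they put C3-C5 ahead, though not by enough on every measure for a firm call. As to the form of the path as a whole, the forecast that the path would run in two stages does not hold: the path runs in one stage.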